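Student: If I see only the drawn structures of this fragmentation, how high a barrier and what kind of saddle point does that suggest, and what does the calculation give?

Tutor: The forecaster pictured a ring of six reacting atoms in which everything changes in one motion. Let me put the structures down before retelling the rest. The reactant is `C=[C:2](C)[C:4](=O)[O:5][CH:9](O)[OH:8]`, and the products are `O[CH:9]=[O:8]`, `C=[CH:2]C` and `O=[C:4]=[O:5]`. Read off the drawing: H8 sits on O8 in the reactant and on C2 in the product. C2-H8 forms and O8-H8 breaks. C9-O5 breaks, and C4-C2 breaks as well. The six atoms H8, O8, C9, O5, C4 and C2 make up the ring.

Now the reasoning toward the barrier. The forecaster reasoned that the second hydroxyl group on C9 should steady the carbonyl group developing there. It thought that O5 would take on carboxylate-like character, and that this would ease the loss of carbon dioxide. The forecaster held that the methyl group on C2 would make that carbon a somewhat better acceptor of the hydrogen. Against these helps, the forecaster argued that breaking the bond between the vinyl carbon and the carbonyl carbon would be costly, and that handing hydrogen from oxygen to carbon would be the awkward part. Weighing the two sides, it expected a barrier below that of an ordinary ester pyrolysis.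

For the geometry, the forecaster expected H8 to lie roughly between O8 and C2 but still closer to oxygen. The bond from C9 to O5 was expected to be considerably elongated. The forecaster assumed a large release of energy, and it inferred that bond breaking would be only partly advanced. Its guess for the position of the transition state was central.

Next, what the calculation gives, beginning with geometry. The saddle point shows C2-H8 at 1.33 Å and O8-H8 at 1.29 Å and C9-O5 at 2.23 Å and C4-C2 at 1.66 Å at the transition state. To say how far each bond has come we need a definition: the bond orders are of Wiberg's kind, in the IAO basis and the charges are IAO charges, at B3LYP-D3(BJ)/def2-SVP on the data set's geometries. On the four forming and breaking bonds one by one: C2-H8 has made 43% of its change in bond order at the transition state, and O8-H8 has made 58% of its change in bond order. For the two heavy-atom bonds: C9-O5 has made 80% of its change in bond order, and C4-C2 has made 27% of its change in bond order. Comparing those two directly, the bond order of C9-O5 at the transition state, 0.18, is smaller than that of C4-C2, 0.73. As an overall figure, on average the four forming and breaking bonds stand at 52% of their change in bond order at the transition state, and the calculation also gives a synchronicity of 0.78 at the transition state.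

Now the energies, and a word on convention is due: barriers are counted from the reactant as the data set optimised it on its own; unless something else is named they are given in electronic energy, in the gas phase, at B3LYP-D3/TZVP. The energies are the RGD1 data set's own, at B3LYP-D3/TZVP; the set assigned the saddle point to this reaction with a trained classifier and reports no path followed from it at a DFT level; bond orders and charges are ours, at B3LYP-D3(BJ)/def2-SVP on the data set's geometries. The calculation gives a barrier of 53.2 kcal/mol in electronic energy at B3LYP-D3/TZVP in the gas phase (above the reactant as the data set optimised it on its own). Between the two sides it gives a reaction energy of -3.1 kcal/mol in electronic energy at B3LYP-D3/TZVP in the gas phase (between the molecules of the two sides, each as the data set optimised it on its own). At this level, the calculation gives a smaller release of energy than the forecaster assumed. For the way back it gives a reverse barrier of 56.3 kcal/mol in electronic energy at B3LYP-D3/TZVP in the gas phase (above the separate products, each as the data set optimised it on its own).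

That leaves the verdicts, item by item. On the height: the blind forecast of 36.0 kcal/mol for the barrier in electronic energy at B3LYP-D3/TZVP in the gas phase (above the reactant as the data set optimised it on its own) came out 17.2 kcal/mol too low. On the hydrogen's bond to oxygen: the blind forecast of 1.20 Å for O8-H8 at the transition state came out 0.09 Å too short, which counts as a hit. On the carbon-oxygen bond that breaks: the forecast of 1.85 Å for C9-O5 came out 0.38 Å too short. On where the saddle point lies: the blind forecast that the transition state would be central holds: the saddle point is central.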